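`Clc1ccc([C:1]#[N+:9][S-:3])cc1.N#CC[CH:5]=[CH2:2]>>N#CC[C@H:5]1[C:1](c2ccc(Cl)cc2)=[N:9][S:3][CH2:2]1`

`CCC[C:1]#[N+:9][S-:3].N#CC[CH:5]=[CH2:2]>>CCC[C:1]1=[N:9][S:3][CH2:2][C@H:5]1CC#N`

The two reactions shown share their class: either one, taken from left to right as drawn, is a 1,3-dipolar cycloaddition of a nitrile sulfide to an alkene.

Both the 4-chlorophenyl member and the propyl member start from one and the same alkene partner: a terminal double bond between C5 and C2, with a cyanomethyl group on C5 and C2 as the unsubstituted methylene end. The other partner on the left-hand side of each reaction is a nitrile sulfide, a chain of C1, N9 and S3, drawn with a triple bond between C1 and N9, a positive charge on N9 and a negative charge on S3. On the right-hand side of each reaction stands one neutral molecule, a five-membered ring made up of C1, N9, S3, C2 and C5.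

Two bonds are new on that side, in both members. C1-C5 forms between the nitrile carbon and the substituted alkene carbon, and S3-C2 forms between the sulfur and the methylene end. No link between two atoms is gone from the drawing. The C5-C2 double bond drops to a single bond. C1-N9, triple on the left, is drawn double on the right, and the charges on N9 and S3 are gone.

The one group changed from member to member is the group on C1: 4-chlorophenyl in the 4-chlorophenyl member, propyl in the propyl member. On each side it sits directly on an atom whose bonds change: on the left on C1 as the carbon end of the nitrile sulfide, on the right on C1 as the ring carbon carrying the new C1-C5 bond and the double bond to N9.

The four reaction energies are electronic energies, computed at B3LYP-D3(BJ)/def2-SVP; lower means further towards the negative; at 1.0 kcal/mol or less apart, two reaction energies are too close to call; both reaction energies are defined alike: the difference between the separate, relaxed molecules of the two sides, with the left-hand side subtracted; the four numbers rest on the structures optimised in the gas phase.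

Taken in the gas phase, the reaction energy is -45.0 kcal/mol in the 4-chlorophenyl member's case and -43.7 kcal/mol in the propyl member's, so that the 4-chlorophenyl member lies 1.3 kcal/mol lower.

In a conductor-like polarizable continuum model of toluene the reaction energy of the 4-chlorophenyl member is -44.2 kcal/mol and that of the propyl member -42.0 kcal/mol: a difference of 2.2 kcal/mol, and the 4-chlorophenyl member lies lower.

On paper, the propyl member's reaction forwards and the 4-chlorophenyl member's backwards add up to an exchange, whose energy is the propyl member's reaction energy less the 4-chlorophenyl member's.

On going from the gas phase to the conductor-like model of toluene the reaction energy of the 4-chlorophenyl member shifts by +0.8 kcal/mol, the one of the propyl member by +1.7 kcal/mol; that takes the difference from +1.3 kcal/mol to +2.2 kcal/mol: a change of 0.9 kcal/mol.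

From 621 reactions of this class 1,131 pairs were formed and counted: a pair's difference changes by a median of 0.4 kcal/mol, against 1.4 kcal/mol for a reaction energy alone, both as sizes; in eight pairs out of ten the change is 0.8 kcal/mol or less; of 879 pairs with a lower member in the gas phase, that member is still the lower in the conductor-like model of toluene in 854, the other one in 1, and the call is too close in 24; that count includes this pair.

For a pair of the class that was not counted, no correction is applied: the difference in the gas phase is taken over in the conductor-like model of toluene, and eight times out of ten that misses by 0.8 kcal/mol or less; in 854 of the 879 ranked pairs the lower member stays the same; the 0.4 kcal/mol of a difference compares with 1.4 kcal/mol for a reaction energy on its own: at least double; whether the continuum model is right in itself, these counts do not say.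

Carried over unchanged, this pair's difference would be off by 0.9 kcal/mol, outside the 0.8 kcal/mol allowed; in the gas phase as in the conductor-like model of toluene, the lower reaction energy belongs to the 4-chlorophenyl member.

How often such an estimate holds was counted on some computed cases of the class; for further cases it may hold less often.

With the geometries unchanged, a better level, ωB97M-V/def2-TZVP, gives gas-phase reaction energies of -52.7 kcal/mol for the 4-chlorophenyl member and -49.7 kcal/mol for the propyl member.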